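The reaction `CC(C)[C:5](/[CH:8]=[N:7]/C)=[N+:9]=[N-:6]>>CC(C)[c:5]1[cH:8][n:7](C)[n:6][n:9]1` has to make one new bond, N7-N6, and it breaks none outright. The step drawn here, read from left to right, is a ring closure of an alpha-diazoimine to a 1,2,3-triazole. The reactant is an open chain. Its C5 carries an isopropyl group, the diazo unit and the imine carbon C8; N9 is the inner diazo nitrogen with the formal positive charge, and N6 the terminal one with the formal negative charge. C8 bears one hydrogen and is double-bonded to N7, which bears a methyl group. The new bond N7-N6 joins the imine nitrogen to the terminal diazo nitrogen. N7-C8 and C5-N9 drop to single bonds and C8-C5 gains double-bond character. The product is a five-membered ring of two carbons and three nitrogens, and it carries no formal charges. The two levels differ in how the energy is computed, not in the structures: the geometries are those of B3LYP-D3(BJ)/def2-SVP; the energies are electronic, in the gas phase; a reaction energy is the difference between the reactant and the product, each at its lowest located minimum. For this step the calculation gives a reaction energy of -22.2 kcal/mol at B3LYP-D3(BJ)/def2-SVP and of -20.2 kcal/mol at B3LYP-D3(BJ)/def2-TZVP; the shift is +2.0 kcal/mol. For this class (92 counted steps), the shift has a median of +2.3 kcal/mol, eight of ten from +1.9 kcal/mol to +2.8 kcal/mol; this step is among those counted and lies inside that span. For a further step in this class, add 2.3 kcal/mol to its reaction energy at B3LYP-D3(BJ)/def2-SVP to estimate the one at B3LYP-D3(BJ)/def2-TZVP, allowing 0.5 kcal/mol (how far that span reaches from its median); the margin tells how well the one level can stand in for the other in this class, not how accurate either is. This step by the rule: -22.2 kcal/mol plus 2.3 kcal/mol comes to -19.9 kcal/mol, where B3LYP-D3(BJ)/def2-TZVP gives -20.2 kcal/mol; the two values lie 0.3 kcal/mol apart, inside the margin.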